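`[n:6]1oc2[c:3]([c:2]1-[c:5]1[cH:8]cc(OCC(=O)O)c(Cl)[c:1]1[Cl:9])[cH:4]ccc2`

We begin with the rings: a benzene ring bearing chlorines and an oxyacetic acid chain, and a five-membered isoxazole ring fused to a second benzene ring, the two units joined by the single bond C2-C5. `[n:6]1oc2[c:3]([c:2]1-[c:5]1[cH:8]cc(OCC(=O)O)c(Cl)[c:1]1[Cl:9])[cH:4]ccc2` On the board we mark C2-C5 as the moving part and let everything else ride along with its ring. What happens here is a biaryl-type turn through the plane. Next to the axis, C1 bears a chlorine, C8 bears a hydrogen, C3 belongs to a fused ring and N6 is bare. Going through the plane brings C3 past C8 and N6 past C1. The source of structures and energies is a neural network potential, OrbMol v2.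

The forecaster, who saw only the drawing and the motion, first noted that C1 alone was heavily loaded, while C8 carried just H8, and took the remote chlorine and the acid chain as mere electronic tuning. On the bicyclic side, N6 offered a lone pair and no hydrogen, and H4 pointed toward the aryl ring much as a peri hydrogen does. In the flat form being crossed, Cl9 faced N6 at little steric cost, the nitrogen having no substituent and the exterior angles of the five-membered ring splaying outward, although chlorine and lone-pair density still repelled each other. H8 pressed against H4 in a moderate clash, and flat conjugation won back only a little of the cost. The forecaster therefore judged the minimum clearly twisted, more so than an unsubstituted analogue and less so than a doubly ortho-blocked biaryl. The barrier was judged modest, below that of a chlorinated biphenyl, with an ortho hydrogen missing and the five-membered ring giving more room.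

Now we put the calculated path on the board and walk it point by point. The angle between the two ring planes goes from about 65° in the starting form to 0° at the top of the barrier and to about 65° in the final form. For the twist at the start the guess stood at 51°, about 14° too narrow. C2-C5 is 1.48 Å at all three points, and the angle N6-C2-C5 is 122° in the starting form, 121° at the top of the barrier and 122° in the final form. At the top of the barrier the torsion C3-C2-C5-C1 comes to 180°. At the top of the barrier, where C3 meets C8, H4···H8 is down to 1.81 Å, and where N6 passes C1, the nearest approach is N6···Cl9 at 2.84 Å. The potential approximates ωB97M-V in def2-TZVPD. We turn from shape to energy on the board. The measure is gas-phase electronic energy, from the first minimum, save where noted. The passage costs a 5.3 kcal/mol barrier in electronic energy and carries 6.4 kcal/mol as the free energy of activation at 298 K (low modes treated after Grimme). The path was followed from a single starting conformer. For the barrier in electronic energy the forecast was 3.6 kcal/mol, 1.7 kcal/mol too low. The end lies at 0.0 kcal/mol in electronic energy against the start, which counts as level, and in free energy at 298 K, the end minus the start is -0.4 kcal/mol. The passage with C3 facing C1 was not computed.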